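`CS[C:9]([O:3][CH2:8][CH:2]=[CH2:6])=[S:1]`

What exactly is "the barrier" of this step, when several numbers get quoted for one and the same saddle point?

Start with the ring of six atoms in which the bonds change, S1, C9, O3, C8, C2 and C6, and read it off the drawn reaction, `CS[C:9]([O:3][CH2:8][CH:2]=[CH2:6])=[S:1]>>CS[C:9](=[O:3])[S:1][CH2:6][CH:2]=[CH2:8]`. Walk round that ring. On the left, O3 carries the allyl chain through C8, C9 carries the double bond to S1, and C2 and C6 form the terminal double bond. On the right, S1 holds the chain through C6, and C8 is the new terminal carbon, double-bonded to C2. The new bond S1-C6 forms, and O3-C8 breaks. C9-O3 rises to a double bond and S1-C9 drops to a single bond. C8-C2 rises to a double bond and C2-C6 drops to a single bond. The methylthio group on C9 stays outside the ring.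

As drawn, from left to right, this step is a concerted [3,3] rearrangement of an O-allylic thiono compound to the S-allylic thiolo compound.

At the saddle point the six atoms lie roughly as in the boat form of cyclohexane. Two questions now stand open. How high is that saddle point above the reactant? And what does its height read once each kind of energy is taken in turn?

Before any height, the convention: unless something else is named, an energy here is an electronic energy at ωB97M-V/def2-TZVP on geometries from B3LYP-D3(BJ)/def2-SVP in the gas phase, and a barrier is counted from the reactant at its lowest located minimum. Think of a ladder, with one saddle point and one reactant throughout and a new kind of energy on each rung.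

The bottom rung is the bare electronic energy, and there the step has a barrier of 31.3 kcal/mol in electronic energy above the reactant at its lowest located minimum at ωB97M-V/def2-TZVP//B3LYP-D3(BJ)/def2-SVP in the gas phase. The next rung carries a barrier of 29.8 kcal/mol in electronic energy with zero-point energy above the reactant at its lowest located minimum at ωB97M-V/def2-TZVP//B3LYP-D3(BJ)/def2-SVP in the gas phase.

The enthalpy of activation is the enthalpy of the saddle point minus the enthalpy of the reactant, and it carries the electronic energy, the zero-point energy and the thermal energy of both structures. The next rung up carries a barrier of 29.6 kcal/mol in enthalpy above the reactant at its lowest located minimum at ωB97M-V/def2-TZVP//B3LYP-D3(BJ)/def2-SVP in the gas phase.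

Free energy is the rung after that, and in its plain form the step shows a barrier of 30.3 kcal/mol in free energy (harmonic, 1 atm) above the reactant at its lowest located minimum at ωB97M-V/def2-TZVP//B3LYP-D3(BJ)/def2-SVP in the gas phase. Now the treatment of the low modes changes, and the step shows a barrier of 30.2 kcal/mol in free energy (low modes after Grimme, 1 atm) above the reactant at its lowest located minimum at ωB97M-V/def2-TZVP//B3LYP-D3(BJ)/def2-SVP in the gas phase.

The standard state is the last choice on the ladder. Back with the harmonic treatment, the step shows a barrier of 30.3 kcal/mol in free energy (harmonic, 1 M) above the reactant at its lowest located minimum at ωB97M-V/def2-TZVP//B3LYP-D3(BJ)/def2-SVP in the gas phase. With the other treatment of the low modes, the step carries a barrier of 30.2 kcal/mol in free energy (low modes after Grimme, 1 M) above the reactant at its lowest located minimum at ωB97M-V/def2-TZVP//B3LYP-D3(BJ)/def2-SVP in the gas phase.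

Now turn from the saddle point to where the step ends, at the product on the right of the drawing. The step has a reaction energy of -10.9 kcal/mol in electronic energy between the minima at the two ends of the path at B3LYP-D3(BJ)/def2-SVP in the gas phase. It also has a reaction energy of -12.3 kcal/mol in electronic energy between the minima at the two ends of the path at ωB97M-V/def2-TZVP//B3LYP-D3(BJ)/def2-SVP in the gas phase.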